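The forecaster saw the drawn structures, the bonds that change and the kind of calculation asked for, and it saw no number from that calculation. The step on the page is `c1cccc(c1[C@H]1[N:5]([C@H]([C@H]2CCC[C@@H]1/C2=N\OC)c1ccccc1Cl)C)Cl.C=C[CH2:3][Br:8]>>C=C[CH2:3][N@@+:5]1(C)[C@H](c2ccccc2Cl)[C@@H]2CCC[C@@H](/C2=N/OC)[C@@H]1c1ccccc1Cl.[Br-:8]`. The change drawn is a halide displacement at carbon by a tertiary amine. The substrate is a bicyclic amine. Its ring nitrogen N5 bears a methyl group and is bonded to two ring carbons, each of which holds a chlorinated phenyl ring. Elsewhere in the frame a ring carbon carries a methoxyimino group. The allyl bromide offers C3 with Br8 on it. Two bonds change: N5-C3 forms and C3-Br8 breaks. In the product N5 has four carbon neighbours and a formal positive charge, and Br8 is a bromide anion.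

The forecaster reasoned that two neutral molecules would become a cation and an anion here. It reasoned that only the mutual attraction of the ions would stabilise this separation of charge. The forecaster expected the allyl group to help somewhat. It expected the weak carbon-bromine bond to help as well. The forecaster judged that the aryl-bearing carbons and the methyl group around N5 would make approach to its lone pair difficult. It expected that bringing two molecules together would cost free energy too. The forecaster concluded with one figure for the free energy barrier. It reasoned that the need to separate charge would stretch C3-Br8 beyond its normal length. It thought that the surroundings of N5 should keep N5-C3 from getting short.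

Now to the calculation. The source of both energies and geometries is the neural network potential OrbMol v2. For the energies below, the measure is gas-phase free energy (298 K, 1 atm, low modes treated after Grimme), from the separated molecules, save where noted. The step comes out with a 45.4 kcal/mol barrier. The blind forecast of 33.0 kcal/mol for the barrier came out 12.4 kcal/mol too low. The barrier belongs to one initial conformer.

Next, the carbon that changes partners. The saddle point has an angle N5-C3-Br8 of 160° in the transition structure. For the two bonds at that carbon, GFN2-xTB yielded charges and Wiberg bond orders.

Take the bond that breaks. The reactant has C3-Br8 of length 1.96 Å at the path's start. At the transition state the calculation puts C3-Br8 at 2.66 Å in the transition structure. The guess of 2.50 Å for C3-Br8 was 0.16 Å too short. The same structure carries a bond order of 0.38 for C3-Br8.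

On the nitrogen side, the product has an N5-C3 length of 1.55 Å at the product end. The saddle point has a bond order of 0.41 for N5-C3 in the transition state, with an N5-C3 separation of 1.94 Å in the transition state. The guess of 2.10 Å for N5-C3 ended up 0.16 Å too long. The potential approximates ωB97M-V in def2-TZVPD.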